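`COC/[CH:9]=[CH:6]/[CH:5]=[CH2:1].O=C[CH:4]=[CH2:3]`

Six carbon atoms make up the ring in which the bonds change at the saddle point: C1, C5, C6 and C9 of the diene `C=C/C=C/COC`, and C3 and C4 of its partner `C=CC=O`. With labels, the whole step is `COC/[CH:9]=[CH:6]/[CH:5]=[CH2:1].O=C[CH:4]=[CH2:3]>>COC[C@H:9]1[CH:6]=[CH:5][CH2:1][C@H:4](C=O)[CH2:3]1`.

What has to happen to the bonds? Two new bonds close the ring: C1-C4 forms and C9-C3 forms. Inside the diene, C1-C5 drops to a single bond, C6-C9 drops to a single bond, and C5-C6 rises to a double bond. In the other molecule, C4-C3 drops to a single bond. The methoxymethyl group stays on C9 and the aldehyde group stays on C4, and the product `COC[C@H]1C=CC[C@H](C=O)C1` carries them on a ring of six carbon atoms.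

In what shape do the two molecules meet? The diene is s-cis, and the optimised transition state is the exo one. This saddle point and the minima on both sides of it were optimised at B3LYP-D3(BJ)/def2-SVP in the gas phase; every other level is a single point on those structures.

How high is the saddle point above the two molecules? A convention comes before the energies: unless something else is named, an energy here is an electronic energy at B3LYP-D3(BJ)/def2-SVP in the gas phase, and a barrier is counted from the separated molecules. At the geometry's own level the calculation finds a barrier of 9.5 kcal/mol in electronic energy above the separated molecules at B3LYP-D3(BJ)/def2-SVP in the gas phase. What does the closing of the ring give back? The same treatment yields a -43.7 kcal/mol reaction energy in electronic energy between the separate, relaxed molecules of the two sides at B3LYP-D3(BJ)/def2-SVP in the gas phase.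

What does the next level make of the same structures? The single points come to a barrier of 13.9 kcal/mol in electronic energy above the separated molecules at M06-2X/6-311+G(d,p)//B3LYP-D3(BJ)/def2-SVP in the gas phase. Set against the geometry's own level, in electronic energy in the gas phase, the change from B3LYP-D3(BJ)/def2-SVP to M06-2X/6-311+G(d,p)//B3LYP-D3(BJ)/def2-SVP raises the barrier, counted from the separated molecules, by 4.4 kcal/mol. For the whole reaction the computed value is a -44.9 kcal/mol reaction energy in electronic energy between the separate, relaxed molecules of the two sides at M06-2X/6-311+G(d,p)//B3LYP-D3(BJ)/def2-SVP in the gas phase.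

And the third level? Here the two molecules face a barrier of 16.7 kcal/mol in electronic energy above the separated molecules at ωB97M-V/def2-TZVP//B3LYP-D3(BJ)/def2-SVP in the gas phase. The product side stands at a -44.5 kcal/mol reaction energy in electronic energy between the separate, relaxed molecules of the two sides at ωB97M-V/def2-TZVP//B3LYP-D3(BJ)/def2-SVP in the gas phase. How does this barrier stand against the one at the geometry's own level? In electronic energy in the gas phase, the change from B3LYP-D3(BJ)/def2-SVP to ωB97M-V/def2-TZVP//B3LYP-D3(BJ)/def2-SVP raises the barrier, counted from the separated molecules, by 7.2 kcal/mol.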